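`CC(=O)[N-:5]/[N+:9](C)=[N:7]/C.CO/[CH:2]=[CH:4]/C>>CO[C@H:2]1[N:5](C(C)=O)[N:9](C)[N:7](C)[C@@H:4]1C`

`C/[N:7]=[N+:9](\C)[N-:5]C(=O)C(F)(F)F.CO/[CH:2]=[CH:4]/C>>CO[C@H:2]1[N:5](C(=O)C(F)(F)F)[N:9](C)[N:7](C)[C@@H:4]1C`

Taken from left to right as drawn, each of the two reactions is a 1,3-dipolar cycloaddition of an azimine to an alkene.

Both reactions share one alkene on the left-hand side, `C/[CH:4]=[CH:2]/OC`: its double bond joins C2, which carries a methoxy group, to C4, which carries a methyl group. The azimine beside it is a chain of three nitrogen atoms, N7, N9 and N5, with a methyl group on N7 and another on N9; N7-N9 is drawn as a double bond, N9 bears a positive formal charge and N5 a negative one. In the acetyl member this azimine is `C/[N:7]=[N+:9](\C)[N-:5]C(C)=O`, and in the trifluoroacetyl member it is `C/[N:7]=[N+:9](\C)[N-:5]C(=O)C(F)(F)F`. The right-hand side of each reaction is a single molecule: `CO[C@@H:2]1[C@@H:4](C)[N:7](C)[N:9](C)[N:5]1C(C)=O` in the acetyl member and `CO[C@@H:2]1[C@@H:4](C)[N:7](C)[N:9](C)[N:5]1C(=O)C(F)(F)F` in the trifluoroacetyl member. In both, N7-C4 forms and N5-C2 forms, and these two new bonds close a ring of five atoms: C2, N5, N9, N7 and C4. C4-C2 drops to a single bond and N7-N9 drops to a single bond. The formal charges are gone, and no link between two atoms is lost. The one changed group is the acetyl group of the acetyl member, which is the trifluoroacetyl group in the trifluoroacetyl member. On both sides of each reaction it sits on N5, an atom with a new bond, and its carbonyl carbon is bonded directly to N5. Three fluorine atoms of the trifluoroacetyl group stand in place of three hydrogen atoms of the acetyl group, on the carbon next to that carbonyl carbon.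

For both members the reaction energy is taken between the separate, relaxed molecules of the two sides, right-hand side less left-hand side; the structures of reactants and products were optimised once, at B3LYP-D3(BJ)/def2-SVP, and their harmonic frequencies come from that level too; the four reaction energies are computed at B3LYP-D3(BJ)/def2-SVP for the gas phase; lower means more negative or less positive, and a lower member is named only where the two differ by more than 1.0 kcal/mol; zero-point correction means adding, for each molecule, the energy that its harmonic vibrations keep at absolute zero.

Taken in electronic energy, the reaction energy is -50.6 kcal/mol in the acetyl member's case and -45.0 kcal/mol in the trifluoroacetyl member's: the acetyl member is lower in reaction energy by 5.6 kcal/mol.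

For the reaction energy in the zero-point-corrected energy the calculation returns -46.1 kcal/mol for the acetyl member and -41.0 kcal/mol for the trifluoroacetyl member; the two differ by 5.1 kcal/mol, with the acetyl member the lower.

Run the trifluoroacetyl member's reaction forwards and the acetyl member's backwards, on paper: the energy of that exchange is the trifluoroacetyl member's reaction energy less the acetyl member's.

From electronic energy to the zero-point-corrected energy, +4.5 kcal/mol is the shift of the acetyl member's reaction energy and +4.0 kcal/mol that of the trifluoroacetyl member's; that takes the difference from +5.6 kcal/mol to +5.1 kcal/mol: a change of 0.5 kcal/mol.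

From 222 reactions of this class 300 pairs were formed and counted: signs aside, the median is 4.7 kcal/mol for a reaction energy's shift and 0.2 kcal/mol for a difference's change, and 0.4 kcal/mol bounds the change in eight pairs out of ten; a lower member is named in electronic energy in 235 pairs; in the zero-point-corrected energy that member stays lower in 228, gives way in none, and the call is too close in 7; this pair is one of the pairs counted for the class.

In the case of one more pair from this class, estimate the difference in the zero-point-corrected energy by the one in electronic energy; eight times out of ten the two lie within 0.4 kcal/mol; of the 235 ranked pairs the ranking survives in 228; one reaction energy alone shifts by 4.7 kcal/mol in the median, at least double the 0.2 kcal/mol of a difference; whether the harmonic treatment is right in itself, these counts do not say.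

Carried over unchanged, this pair's difference would be off by 0.5 kcal/mol, outside the 0.4 kcal/mol allowed; in electronic energy as in the zero-point-corrected energy, the lower reaction energy belongs to the acetyl member.

How often such an estimate holds was counted on some computed cases of the class; for further cases it may hold less often.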